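`C[c:11]1[n:3][n:10][cH:7][n:9][n:2]1.CC(C)O[CH:1]=[CH2:8]>>CC(C)O[C@H:1]1[C@@:11]2(C)[N:3]=[N:10][C@H:7]([N:9]=[N:2]2)[CH2:8]1`

`C[c:11]1[n:3][n:10][cH:7][n:9][n:2]1.C[CH:1]=[CH2:8]>>C[C@:11]12[N:3]=[N:10][C@H:7]([N:9]=[N:2]1)[CH2:8][C@@H:1]2C`

As drawn, from left to right, either reaction is a Diels-Alder reaction of an azine with an alkene or allene.

Same in both reactions: the azine, a tetrazine with a six-membered ring of four nitrogens and two carbons. C11 carries a methyl group, C7 carries a hydrogen, and a nitrogen pair links them on each side of the ring, N3-N10 on one and N2-N9 on the other. The partner in each case is a terminal alkene with the double bond C1-C8, where C8 is the methylene end.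

Same bonds in both, too. C11-C1 forms and C7-C8 forms, and no bond breaks as drawn. C1-C8 drops to a single bond. N2-N9 rises to a double bond and N3-N10 rises to a double bond. C11-N2, C11-N3, N9-C7 and N10-C7 each drop to a single bond.

The one change is the group on C1. The isopropoxy member has an isopropoxy group there, attached through its oxygen; the methyl member has a methyl group. Either way the group sits directly on an atom that gains a bond.

Each product is a bicycle with bridgeheads C11 and C7, joined by three two-atom bridges: N2-N9, N3-N10 and C1-C8. The varied group stays on C1, in the carbon bridge.

Both members' barriers are counted from the separated molecules; each structure is the one optimised at B3LYP-D3(BJ)/def2-SVP, whatever the level of its energy; all barriers here are electronic energies in the gas phase; at 1.0 kcal/mol or less a gap counts as too close to call.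

For the isopropoxy member the barrier at B3LYP-D3(BJ)/def2-SVP is 7.3 kcal/mol, for the methyl member it is 9.7 kcal/mol; between the two lies a gap of 2.4 kcal/mol, the isopropoxy member being the lower.

At B3LYP-D3(BJ)/def2-TZVP, the isopropoxy member has a barrier of 12.2 kcal/mol and the methyl member one of 13.0 kcal/mol; at 0.8 kcal/mol apart the two are too close to call.

The change from B3LYP-D3(BJ)/def2-SVP to B3LYP-D3(BJ)/def2-TZVP moves the isopropoxy member's barrier by +4.9 kcal/mol and the methyl member's by +3.3 kcal/mol; with its sign, as the methyl member's barrier less the isopropoxy member's, the gap reads +2.4 kcal/mol and then +0.8 kcal/mol: a move of 1.6 kcal/mol.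

Taking the counted pairs of the class together, 406 pairs of 314 reactions, a barrier's move has a median size of 4.3 kcal/mol, a gap's move one of 0.6 kcal/mol, and eight of ten gaps move by no more than 1.3 kcal/mol; the order that is called at B3LYP-D3(BJ)/def2-SVP, in 254 pairs, stands at B3LYP-D3(BJ)/def2-TZVP in 203, is turned round in none and is too close to call in 51; the count holds this pair too.

For a further pair of this class, the gap at B3LYP-D3(BJ)/def2-SVP stands for the gap at B3LYP-D3(BJ)/def2-TZVP, give or take 1.3 kcal/mol in eight cases of ten; against a gap's 0.6 kcal/mol, a barrier's own median move is 4.3 kcal/mol: twice as much or more; none of these numbers says how accurate either level is.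

Worked on this pair: a move of 1.6 kcal/mol, beyond the 1.3 kcal/mol that eight of ten keep; and the order that is called at B3LYP-D3(BJ)/def2-SVP cannot be called at B3LYP-D3(BJ)/def2-TZVP.

How often such an estimate holds was counted on some computed cases of the class; for further cases it may hold less often.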